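`CC/[CH:7]=[N+:5](/C)[CH2-:9].OC[C:6]#[CH:2]>>CC[C@@H:7]1[N:5](C)[CH2:9][C:6](CO)=[CH:2]1`

`C[N+:5](=[CH2:7])[CH2-:9].OC[C:6]#[CH:2]>>C[N:5]1[CH2:7][CH:2]=[C:6](CO)[CH2:9]1`

The pair shown is made of two reactions of a single class: each time, from left to right as drawn, a 1,3-dipolar cycloaddition of an azomethine ylide to an alkyne.

The one change between the two drawings sits on C7: the ethyl member carries an ethyl group there, and the hydrogen member carries a hydrogen in its place. On the left-hand side of each reaction stand two molecules. One is the azomethine ylide, in which N5 stands between C7 and C9 and also bears a methyl group, with a positive charge on N5 and a negative charge on C9. The other is the alkyne, with a hydrogen on C2 and a hydroxymethyl group on C6. On the right-hand side stands one molecule, a five-membered ring of N5, C7, C2, C6 and C9, with both formal charges gone. Two bonds are new, C7-C2 and C9-C6, and no bond is lost outright. C7-N5 drops to a single bond from a double bond. C2-C6, a triple bond on the left, is a double bond on the right. The changed group stands directly on C7, an atom whose bonds change, on both sides of the reaction: on the left it is on the carbon double-bonded to N5, and on the right on the ring carbon joined to N5 and C2.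

Reactants and products keep the structures optimised at B3LYP-D3(BJ)/def2-SVP, at whichever level their energy is computed; a difference of 1.0 kcal/mol or less is too close to call; above that, the lower reaction energy is the more negative or less positive one; the four reaction energies are electronic energies, computed for the gas phase; either member's reaction energy is a difference between the separate, relaxed molecules of the two sides: right-hand side less left-hand side.

The reaction energies at B3LYP-D3(BJ)/def2-SVP are -87.3 kcal/mol (the ethyl member) and -88.0 kcal/mol (the hydrogen member); the two differ by 0.7 kcal/mol: too close to call.

At B3LYP-D3(BJ)/def2-TZVP the ethyl member shows a reaction energy of -78.4 kcal/mol, the hydrogen member one of -79.9 kcal/mol: the hydrogen member is lower in reaction energy by 1.5 kcal/mol.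

The hydrogen member's reaction energy less the ethyl member's equals the energy of an exchange on paper, in which the hydrogen member's reaction runs forwards and the ethyl member's backwards.

The shifts from B3LYP-D3(BJ)/def2-SVP to B3LYP-D3(BJ)/def2-TZVP are +8.9 kcal/mol (the ethyl member) and +8.1 kcal/mol (the hydrogen member); the difference between the two changes by 0.8 kcal/mol, from -0.7 kcal/mol to -1.5 kcal/mol.

From 374 reactions of this class 545 pairs were formed and counted: the median shift of a reaction energy is 7.3 kcal/mol in size, the median change of a difference 0.5 kcal/mol; eight in ten differences change by 0.9 kcal/mol or less; a lower member can be named at B3LYP-D3(BJ)/def2-SVP in 468 pairs: at B3LYP-D3(BJ)/def2-TZVP the same member is lower in 448, the other in none, and the call is too close in 20; this pair is one of the pairs counted for the class.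

Given a further pair from this class, take the difference as it stands at B3LYP-D3(BJ)/def2-SVP and use that value at B3LYP-D3(BJ)/def2-TZVP: eight pairs out of ten stay within 0.9 kcal/mol; of the 468 ranked pairs the ranking survives in 448; single reaction energies are shifted at least twice as much, 7.3 kcal/mol against 0.5 kcal/mol in the median; the 0.9 kcal/mol reflects how the differences scatter, not how accurate either level is.

For this pair the rule is off by 0.8 kcal/mol, a miss within the 0.9 kcal/mol that covers eight pairs in ten; and a ranking is possible at B3LYP-D3(BJ)/def2-TZVP (the hydrogen member lower) but not at B3LYP-D3(BJ)/def2-SVP.

How often such an estimate holds was counted on some computed cases of the class; for further cases it may hold less often.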